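We write the step on the board: `Fc1c(F)c(F)c(/[CH:6]=[CH:1]/[CH2:8][O:5][C:2](C(Cl)(Cl)Cl)=[NH:3])c(F)c1F>>Fc1c(F)c(F)c([C@H:6]([NH:3][C:2](C(Cl)(Cl)Cl)=[O:5])[CH:1]=[CH2:8])c(F)c1F`. Let us read the groups off the drawing. C6 carries the pentafluorophenyl ring and is double-bonded to C1. C8 is a methylene carbon, joined to C1 and to O5. C2 carries the trichloromethyl group, is joined to O5 and is double-bonded to N3, and N3 bears one hydrogen. Comparing the two sides of the arrow, we see that N3-C6 forms and O5-C8 breaks. C2-O5 rises to a double bond and N3-C2 drops to a single bond. C8-C1 rises to a double bond and C1-C6 drops to a single bond.

As drawn, from left to right, this step is a [3,3]-sigmatropic rearrangement of an allylic imidate to an amide (the Overman type).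

What should we look for along the path? The forecaster reasoned that the new carbonyl at C2 should make the step release energy, so the transition state should lie on the reactant side and be early. One would expect a single concerted stage through one transition state. The forecaster argued that O5-C8 would break ahead of N3-C6 forming, because positive charge building at C6 would spread onto the aryl ring. The forecaster expected the pentafluorophenyl ring to damp that charge and to push the barrier up.

Now we turn to the calculation, and we fix two conventions. Unless something else is named, an energy here is an electronic energy at B3LYP-D3(BJ)/def2-SVP in the gas phase, and a barrier is counted from the minimum at the reactant end of the path. By bond order is meant the Wiberg bond order in the IAO basis, by charge the IAO charge.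

Along the path we look at the two bonds O5-C8 and N3-C6. 25% into the stretch of the path in which the bonds change, the electronic energy at B3LYP-D3(BJ)/def2-SVP in the gas phase stands at 26.5 kcal/mol above the minimum at the reactant end of the path; N3-C6 is 2.40 Å long (bond order 0.12), O5-C8 is 1.83 Å long (0.56).

Where does the transition state lie? The transition state comes at 45% of the stretch of the path in which the bonds change. On its position, the blind forecast that the transition state would be early does not hold: judged by how far the bond changes have come at the transition state, 48% on average (under 40% early, over 60% late), the transition state is central; the per cent of the stretch says where it lies on the way, which is another measure. The six atoms C6, C1, C8, O5, C2 and N3 form the ring of the transition state, and they lie roughly as in the chair form of cyclohexane.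

How high does the transition state stand? The calculation gives a barrier of 36.6 kcal/mol in electronic energy above the minimum at the reactant end of the path at ωB97M-V/def2-TZVP//B3LYP-D3(BJ)/def2-SVP in the gas phase. On the path's own profile we have a barrier of 29.8 kcal/mol in electronic energy above the minimum at the reactant end of the path at B3LYP-D3(BJ)/def2-SVP in the gas phase. The blind forecast of 26.0 kcal/mol for the barrier in electronic energy above the minimum at the reactant end of the path at B3LYP-D3(BJ)/def2-SVP in the gas phase was 3.8 kcal/mol too low.

Do O5-C8 and N3-C6 change together or one after the other? O5-C8 reaches half of its change at 33% of the stretch of the path in which the bonds change, and N3-C6 reaches half of its change at 61% of that stretch. The blind forecast that O5-C8 would change before N3-C6 along the path holds: along the path N3-C6 lags behind O5-C8. Then the profile as a whole: the forecast that the path would run in one stage holds: the path has a single stage.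

We move on along the path and read N3-C6 and O5-C8 once more. 50% into the stretch of the path in which the bonds change, the electronic energy at B3LYP-D3(BJ)/def2-SVP in the gas phase stands at 29.7 kcal/mol above the minimum at the reactant end of the path; N3-C6 is 2.17 Å long (bond order 0.34), O5-C8 is 2.13 Å long (0.25). The point at 50% of that stretch is not the path's end: its energy stands 42.5 kcal/mol above the minimum at the product end of the path. For the step as a whole we have a -12.8 kcal/mol reaction energy in electronic energy between the minima at the two ends of the path at B3LYP-D3(BJ)/def2-SVP in the gas phase.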